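`Fc1cc(F)cc(-c2cc[n:8]cc2)c1.C[C:1](=[O:3])[O:4][OH:9]`

Start with what sits at the atoms that react. Nitrogen N8 belongs to a pyridine ring, and on each side of it stands a plain ring carbon with its hydrogen. The carbon para to N8 carries a phenyl ring with two fluorines, each meta to the link between the two rings. In the partner molecule, C1 carries a methyl group, a double bond to O3 and a single bond to O4. O4 is bonded to O9, and O9 carries H9, the acidic hydrogen of the peracid.

The step as drawn is `Fc1cc(F)cc(-c2cc[n:8]cc2)c1.C[C:1](=[O:3])[O:4][OH:9]>>Fc1cc(F)cc(-c2cc[n+:8]([O-:9])cc2)c1.C[C:1]([OH:3])=[O:4]`.

The step drawn here, read from left to right, is an oxidation of a pyridine at nitrogen to its N-oxide by a peracid.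

The left side holds the fluorinated aryl pyridine `Fc1cc(F)cc(-c2cc[n:8]cc2)c1` and the peracid `C[C:1](=[O:3])[O:4][OH:9]`. The right side holds the oxidised pyridine `[O-:9][n+:8]1ccc(-c2cc(F)cc(F)c2)cc1` and acetic acid `C[C:1](=[O:4])[OH:3]`. Two bonds are new on the product side: N8-O9 forms, and H9-O3 forms. Two are gone: O9-H9 breaks, and O9-O4 breaks. O9 passes from O4 to N8, and H9 passes from O9 to O3. In the product the drawing puts a formal positive charge on N8 and a formal negative charge on O9, which has N8 as its one bonded neighbour. On the acid side, C1-O3 drops to a single bond, and O4-C1 rises to a double bond. The carbonyl oxygen of the peracid has become the hydroxyl oxygen of acetic acid, and the oxygen that joined C1 to O9 has become the carbonyl oxygen.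

Electronic energies in the gas phase are used throughout; only the level of the energy changes: the geometries are those of B3LYP-D3(BJ)/def2-SVP; reaction energies are differences between the separate, relaxed molecules of the two sides.

This step's reaction energy is -26.3 kcal/mol at B3LYP-D3(BJ)/def2-SVP and -25.1 kcal/mol at B3LYP-D3(BJ)/def2-TZVP, a shift of +1.2 kcal/mol.

For this class (58 counted steps), the shift has its median at +0.9 kcal/mol; +0.8 kcal/mol to +1.5 kcal/mol holds eight of ten; this step, one of those counted, lies inside that span.

Given a further step of the class, the class's rule gives its reaction energy at B3LYP-D3(BJ)/def2-TZVP as the one at B3LYP-D3(BJ)/def2-SVP plus 0.9 kcal/mol, usually to within 0.6 kcal/mol (how far the span above reaches from its median); it is the shift's spread that the margin measures: how near either level comes to the true value is another matter.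

Applied to this step, the rule turns -26.3 kcal/mol into -25.4 kcal/mol (plus 0.9 kcal/mol), where B3LYP-D3(BJ)/def2-TZVP gives -25.1 kcal/mol; 0.3 kcal/mol apart, inside the margin.

How often such an estimate holds was counted on some computed cases of the class; for further cases it may hold less often.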